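`CC(=O)[N-:7]/[N+:4](C)=[N:3]/C.C[C:6]#[C:2]C>>CC(=O)[N:7]1[N:4](C)[N:3](C)[C:6](C)=[C:2]1C`

`C/[N:3]=[N+:4](\C)[N-:7]C.C[C:6]#[C:2]C>>C[N:3]1[N:4](C)[N:7](C)[C:2](C)=[C:6]1C`

The two reactions shown share their class: either one, taken from left to right as drawn, is a 1,3-dipolar cycloaddition of an azimine to an alkyne.

The acetyl member and the methyl member have the same alkyne on the left-hand side, with a methyl group on each of its carbons C2 and C6, which are joined by a triple bond. Its partner in each case is an open chain of three nitrogens, N3, N4 and N7, with one methyl group on N3 and another on N4. N4 carries the formal plus charge, N7 carries the formal minus charge, and N3-N4 is drawn as a double bond. On the right-hand side of each reaction stands one neutral five-membered ring, made of N7, N4, N3, C6 and C2 in that order around the ring. Two bonds are new there: N3-C6 and N7-C2. No bond is gone. N3-N4 drops to a single bond, and C6-C2 is a double bond on the right-hand side. The one group that differs sits on N7: an acetyl group, attached through its carbonyl carbon, in the acetyl member, and a methyl group in the methyl member. On both sides it stands directly on an atom whose bonds change: on the chain end N7 on the left, and on the ring nitrogen N7 between N4 and C2 on the right.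

Reaction energies are ranked with their signs, the more negative being the lower, and not ranked at 1.0 kcal/mol or less apart; right-hand side less left-hand side, taken between the separate, relaxed molecules of the two sides: that is either member's reaction energy; the level B3LYP-D3(BJ)/def2-SVP and electronic energy are common to the four reaction energies; the four numbers rest on the structures optimised in the gas phase.

In the gas phase the acetyl member shows a reaction energy of -65.1 kcal/mol, the methyl member one of -51.2 kcal/mol: a difference of 13.9 kcal/mol, and the acetyl member lies lower.

Taken in a conductor-like polarizable continuum model of acetonitrile, the reaction energy is -57.7 kcal/mol in the acetyl member's case and -46.1 kcal/mol in the methyl member's: a difference of 11.6 kcal/mol, and the acetyl member lies lower.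

On paper, the methyl member's reaction forwards and the acetyl member's backwards add up to an exchange, whose energy is the methyl member's reaction energy less the acetyl member's.

From the gas phase to the conductor-like model of acetonitrile, +7.4 kcal/mol is the shift of the acetyl member's reaction energy and +5.1 kcal/mol that of the methyl member's: the difference goes from +13.9 kcal/mol to +11.6 kcal/mol, a change of 2.3 kcal/mol.

For this class the count runs over 570 pairs, which draw on 377 reactions: a reaction energy shifts by 6.7 kcal/mol in the median, a difference by 1.4 kcal/mol (sizes only); eight in ten differences change by 3.1 kcal/mol at most; of 447 pairs with a lower member in the gas phase, that member is still the lower in the conductor-like model of acetonitrile in 399, the other one in 4, and the call is too close in 44; this pair was itself counted.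

If the pair is a new one of this class, estimate the difference in the conductor-like model of acetonitrile by the one in the gas phase; eight times out of ten the two lie within 3.1 kcal/mol; the lower member stays the lower in 399 of 447 pairs that can be ranked; the 1.4 kcal/mol of a difference compares with 6.7 kcal/mol for a reaction energy on its own: at least double; the accuracy of the continuum model is not what these counts test.

For this pair the rule is off by 2.3 kcal/mol, a miss within the 3.1 kcal/mol that covers eight pairs in ten; the acetyl member stays the lower member, in the gas phase and in the conductor-like model of acetonitrile.

How often such an estimate holds was counted on some computed cases of the class; for further cases it may hold less often.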